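`C/[C:6]([CH:2]=[CH2:9])=[C:4](/C)N`

Let us draw the ring of atoms in which the bonds change, a ring of four: C4, C6, C2 and C9. In the reactant `C/[C:6]([CH:2]=[CH2:9])=[C:4](/C)N` three of its sides are already there as a chain, C4 to C6, C6 to C2, C2 to C9, and the fourth side is missing. In the product `C[C:6]1=[CH:2][CH2:9][C@:4]1(C)N` the ring is closed. We write the whole thing out as `C/[C:6]([CH:2]=[CH2:9])=[C:4](/C)N>>C[C:6]1=[CH:2][CH2:9][C@:4]1(C)N`.

Now we go round the ring and read the drawing. C4 carries a methyl group and the amino group, C6 carries a methyl group, C2 carries one hydrogen, and C9 is the methylene end of the chain. C4-C9 forms, and that is the only new bond. C4-C6 drops to a single bond. C6-C2 rises to a double bond. C2-C9 drops to a single bond. So we have four carbons, four changes and one bond made; C4 ends up with four different neighbours, a stereocentre in the product.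

What do we want to know? How long is the gap between the two ends at the points we can look at, and how much bond is there? Where on the way does the top of the hill lie? How high is that top?

We need two conventions on the board. For the bonding, by bond order is meant the Wiberg bond order in the IAO basis, by charge the IAO charge. For the heights, energies are given in electronic energy at B3LYP-D3(BJ)/def2-SVP in the gas phase, unless something else is named, and a barrier is counted from the minimum at the reactant end of the path.

We walk from the reactant end and keep our eyes on the two ends of the chain, C4 and C9, which have to find each other across the open side of the ring. Our first stop shows the gap as it stands there: 25% into the stretch of the path in which the bonds change, the electronic energy at B3LYP-D3(BJ)/def2-SVP in the gas phase stands at 29.9 kcal/mol above the minimum at the reactant end of the path; C4-C9 is 2.47 Å long (bond order 0.20).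

Next we ask where the summit is. On that, the transition state lies at 53% of the stretch of the path in which the bonds change. How does that place look if we count by the bonds themselves? The calculation says that judged by how far the bond changes have come, the transition state is central. And the new bond has its own mark along the way: C4-C9 reaches half of its change at 55% of the stretch of the path in which the bonds change. Is there any pause on the way, a second hump? The calculation finds that the path runs in one stage.

Then we walk on, past the summit, and look again at the same pair of carbons on the product side of the hill. There, 73% into the stretch of the path in which the bonds change, the electronic energy at B3LYP-D3(BJ)/def2-SVP in the gas phase stands at 32.5 kcal/mol above the minimum at the reactant end of the path; C4-C9 is 1.98 Å long (bond order 0.71).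

That leaves the height of the summit itself, the number we kept for the end. For this ring closure the calculation gives a 37.0 kcal/mol barrier in electronic energy above the minimum at the reactant end of the path at B3LYP-D3(BJ)/def2-SVP in the gas phase. Beside it we write the value from the second method on the same geometry, for which the calculation gives a 37.9 kcal/mol barrier in electronic energy above the minimum at the reactant end of the path at ωB97M-V/def2-TZVP//B3LYP-D3(BJ)/def2-SVP in the gas phase.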